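Question: for the step `C=[CH:5][NH:4][C:8](=C)[O:2]O>>C=[CH:5][O:2]O.C=[C:8]=[NH:4]`, how high is the barrier, how long are the changing bonds at the saddle point, and where does the saddle point stand between the two sides?

The forecaster pictured a four-centre shift in which the hydroperoxy oxygen would change its carbon partner. The drawn structures say this much. The reactant is `C=[CH:5][NH:4][C:8](=C)[O:2]O`, and the products are `C=[CH:5][O:2]O` and `C=[C:8]=[NH:4]`. Between these pictures C5-O2 forms, N4-C5 breaks and C8-O2 breaks. N4-C8 is drawn single in the reactant and rises to a double bond in the second product. The reacting atoms C5, N4, C8 and O2 make up a ring of four atoms at the transition state.

The forecaster reasoned that a shift of a heteroatom through so small a ring should be disfavoured by its orbitals and cramped in its geometry. It reasoned further that neither breaking bond would be weak. The forecaster thought that the nitrogen lone pair would be conjugated with the vinyl group on C5 and would stabilise the nitrogen-carbon bond. The forecaster judged the carbon-oxygen bond to be an ordinary single bond that the neighbouring peroxide would weaken slightly. The hydroperoxy group was expected to give the shift the same help as a plain alkoxy group would. The forecaster concluded that the barrier should be high. The forecaster assumed that bond making and bond breaking would go hand in hand and that the energy change of the whole step would be small. From this it reasoned that the transition state should be central. The forming bond was expected to be stretched, and the breaking nitrogen-carbon bond was expected to be elongated to a slightly shorter value.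

Now the calculation, geometry before energy. The saddle point shows 1.65 Å for C5-O2 and 1.96 Å for N4-C5 and 1.57 Å for C8-O2 at the transition state. For the electronic side of the picture, the bond orders are of Wiberg's kind, in the IAO basis and the charges are IAO charges, at B3LYP-D3(BJ)/def2-SVP on the data set's geometries. On how much of its change each bond has made: C5-O2 has made 58% of its change in bond order at the transition state, and N4-C5 has made 60% of its change in bond order. For the third bond, C8-O2 has made 34% of its change in bond order. The calculation also finds that on average the three forming and breaking bonds stand at 51% of their change in bond order, and it gives a synchronicity of 0.83 at the transition state. For the bond that stays in the ring the calculation gives an N4-C8 bond order of 1.34 at the transition state.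

The question of height needs a convention: energies are given in electronic energy at B3LYP-D3/TZVP in the gas phase, unless something else is named, and a barrier is counted from the reactant as the data set optimised it on its own. The energies are the RGD1 data set's own, at B3LYP-D3/TZVP; the set assigned the saddle point to this reaction with a trained classifier and reports no path followed from it at a DFT level; bond orders and charges are ours, at B3LYP-D3(BJ)/def2-SVP on the data set's geometries. The calculation gives a barrier of 80.4 kcal/mol in electronic energy at B3LYP-D3/TZVP in the gas phase (above the reactant as the data set optimised it on its own). For the balance of the two sides it gives a reaction energy of 23.9 kcal/mol in electronic energy at B3LYP-D3/TZVP in the gas phase (between the molecules of the two sides, each as the data set optimised it on its own). At this level, with the products taken separately, the calculation puts the step further uphill than the forecaster assumed. For the back reaction it gives a reverse barrier of 56.5 kcal/mol in electronic energy at B3LYP-D3/TZVP in the gas phase (above the separate products, each as the data set optimised it on its own).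

The verdicts come item by item. On the height: the blind forecast of 45.0 kcal/mol for the barrier in electronic energy at B3LYP-D3/TZVP in the gas phase (above the reactant as the data set optimised it on its own) came out 35.4 kcal/mol too low. On the position of the saddle point: the blind forecast that the transition state would be central holds: the saddle point is central. On the forming bond: the blind forecast of 1.95 Å for C5-O2 at the transition state came out 0.30 Å too long. On the breaking nitrogen-carbon bond: the forecast of 1.90 Å for N4-C5 came out 0.06 Å too short, which counts as a hit.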